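Question: trace the step `C1CC1C1(C2CC2)C[C:9]([C:6](=[O:2])[O-:10])([N+:1](=[O:5])[O-:4])C1>>[O:2]=[C:6]=[O:10].C1CC1C1(C2CC2)C[C:9](=[N+:1]([O-:5])[O-:4])C1` from its reactant end to its product end, and state where the transition state lies and how high the barrier is.

Answer: the one bond drawn as breaking is C6-C9, and no bond is drawn as forming. C6 is the carboxylate carbon, bonded to O2 and O10, and O10 bears a formal negative charge. C9 is a member of a four-membered ring. Besides C6 it holds the nitro group through N1, whose oxygens are O5 and O4, and two methylene carbons of that ring. The ring carbon that is not bonded to C9 carries two cyclopropyl groups. These two groups are drawn alike on both sides of the arrow.

The step drawn here, read from left to right, is a loss of carbon dioxide from a nitroacetate anion.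

On the right, C6 stands in `[O:2]=[C:6]=[O:10]`, a neutral molecule, and C9 stands in `C1CC1C1(C2CC2)C[C:9](=[N+:1]([O-:5])[O-:4])C1`, with three neighbours in place of four. In that drawing C9-N1 rises to a double bond, O10-C6 rises to a double bond, and N1-O5 drops to a single bond. N1 keeps its formal positive charge, while O4 and O5 each bear a formal negative charge. The anion's single negative net charge stays on the ring fragment.

Now the energies and the bond orders. What follows is electronic energy at B3LYP-D3(BJ)/ma-def2-SVP (with p functions on hydrogen) in a conductor-like polarizable continuum model of water, with each barrier counted from the minimum at the reactant end of the path, wherever nothing else is named; the geometries were optimised in that medium too. The bond orders are of Wiberg's kind, in the IAO basis. The path has a single stage.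

The bond to read along it is C6-C9. At 4% of the stretch of the path in which the bonds change, the electronic energy at B3LYP-D3(BJ)/ma-def2-SVP (with p functions on hydrogen) in a conductor-like polarizable continuum model of water is 2.3 kcal/mol above the minimum at the reactant end of the path, with C6-C9 at 1.70 Å (bond order 0.77).

How far along the stretch does C6-C9 reach the midpoint of its change? C6-C9 reaches half of its change at 44% of the stretch of the path in which the bonds change.

Where does the transition state lie? 68% of that stretch lies before the transition state.

How long is C6-C9 at that point? At 68% of the stretch of the path in which the bonds change, the electronic energy at B3LYP-D3(BJ)/ma-def2-SVP (with p functions on hydrogen) in a conductor-like polarizable continuum model of water is 15.1 kcal/mol above the minimum at the reactant end of the path, with C6-C9 at 2.33 Å (bond order 0.19).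

Does the breaking bond make this transition state early or late? Early or late is judged here by the bond order: the breaking bond has come 77% of its way at the transition state (early under 40%, late over 60%), which makes it late; the place on the way, in per cent of the stretch, is a second measure.

How high is the barrier? The climb comes out as a 15.1 kcal/mol barrier in electronic energy above the minimum at the reactant end of the path at B3LYP-D3(BJ)/ma-def2-SVP (with p functions on hydrogen) in a conductor-like polarizable continuum model of water. Beside it stands an 18.8 kcal/mol barrier in electronic energy above the minimum at the reactant end of the path at ωB97M-V/def2-TZVP//B3LYP-D3(BJ)/ma-def2-SVP (with p functions on hydrogen) in a conductor-like polarizable continuum model of water.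

C6-C9 is the bond to read once more. At 95% of the stretch of the path in which the bonds change, the electronic energy at B3LYP-D3(BJ)/ma-def2-SVP (with p functions on hydrogen) in a conductor-like polarizable continuum model of water is 13.5 kcal/mol above the minimum at the reactant end of the path, with C6-C9 at 2.59 Å (bond order 0.06).

At 95% of that stretch the path is not yet at its end: the energy there lies 2.3 kcal/mol above the minimum at the product end of the path. The calculation finds a reaction energy of 11.2 kcal/mol in electronic energy between the minima at the two ends of the path at B3LYP-D3(BJ)/ma-def2-SVP (with p functions on hydrogen) in a conductor-like polarizable continuum model of water.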